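The question is how high the barrier of the step `[CH2:2]=[O+:1][O-:7].COc1ccccc1[CH:9]=[CH2:8]>>COc1ccccc1[C@@H:9]1[O:7][O:1][CH2:2][CH2:8]1` stands and what its transition state looks like. The forecaster could see the structures, the bonds that change, the level and the medium, and it could see no number of the calculation. The step drawn here, read from left to right, is a 1,3-dipolar cycloaddition of a carbonyl oxide to an alkene. Partner A is `[CH2:2]=[O+:1][O-:7]`, which bears O1, C2 and O7, and partner B is `[CH2:8]=[CH:9]c1ccccc1OC`, which bears C8 and C9.

The answer starts from the drawing. C2 is a methylene end joined by a double bond to O1. O1 carries the formal positive charge and is bonded to O7, which carries the formal negative charge. In partner B, C8 is the terminal methylene carbon of the vinyl group and C9 is the carbon that bears the benzene ring, whose neighbouring ring position holds a methoxy group. C2-C8 forms and O7-C9 forms. C2-O1 drops to a single bond, and so does C8-C9. O1 and O7 stay bonded to each other. The product holds a five-membered ring with two neighbouring oxygens, and the aryl group hangs on one ring carbon.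

The forecaster reasoned that C8 was the nucleophilic end of the alkene and that C2 was the electrophilic end of the dipole. It expected C2-C8 to lead at the transition state. It reasoned that positive charge would gather on C9 as that bond developed and that the aryl ring with its methoxy group would stabilise it. O7 should then close onto C9 from a longer distance, and C2-C8 should be the shorter of the two forming bonds. The forecaster expected an early transition state because it judged the step strongly exothermic and the dipole very electrophilic; both forming bonds should still be long at that point. The forecaster thought carbonyl oxides very reactive dipoles with a small gap between their frontier orbitals, and it reasoned that the aryl group on C9 would lower the barrier further. It expected a low barrier above the complex of the two partners.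

The geometry of the calculation comes next. The optimised endo transition state has a single imaginary frequency of 142i cm-1. Turning to the new bonds, the structure has a C2-C8 distance of 2.49 Å at the transition state. The forecast of 2.20 Å for C2-C8 is 0.29 Å shorter than the calculated value. At the other forming bond the saddle point shows an O7-C9 distance of 2.60 Å, and the forecast of 2.50 Å for O7-C9 is 0.10 Å shorter than the calculated value and counts as a hit. The finished ring has a C2-C8 distance of 1.54 Å at the product end of the path and an O7-C9 distance of 1.43 Å.

Bonding at the saddle point is the next matter, and by bond order is meant the Wiberg bond order in the IAO basis, by charge the IAO charge, at B3LYP-D3(BJ)/def2-SVP. The structure carries a bond order of 0.19 for C2-C8 at the transition state and a bond order of 0.11 for O7-C9. Within the partners themselves the calculation has a bond order of 1.46 for C2-O1 and a bond order of 1.71 for C8-C9. C2-C8 has covered 19% of the way to its product bond order, and O7-C9 has covered 12% of the way to its product bond order. On average the two forming bonds stand at 16% of their change in bond order, with a synchronicity of 0.77 at the transition state. As for the position of the transition state on the path, the blind forecast that the transition state would be early holds: the transition state is early. Between the partners, partner A has taken up 0.08 e of charge at the transition state, and partner B has given up 0.08 e of charge at the transition state.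

Energies remain, and what follows is enthalpy at ωB97M-V/def2-TZVP on geometries from B3LYP-D3(BJ)/def2-SVP in the gas phase wherever nothing else is named, with each barrier counted from the complex of the two partners. The step as a whole comes with a reaction energy of -59.8 kcal/mol in enthalpy between the minima at the two ends of the path at ωB97M-V/def2-TZVP//B3LYP-D3(BJ)/def2-SVP in the gas phase. The cost of reshaping the partners is the next item: the electronic distortion energy of partner A at B3LYP-D3(BJ)/def2-SVP in the gas phase, 2.5 kcal/mol, is larger than that of partner B, 1.3 kcal/mol. Between the reshaped molecules the calculation has an electronic interaction energy of -11.1 kcal/mol between the two distorted partners at the transition state at B3LYP-D3(BJ)/def2-SVP in the gas phase. That leaves the height of the step. The barrier in enthalpy above the complex of the two partners in the gas phase, always with the saddle point and the minima on both sides as optimised at B3LYP-D3(BJ)/def2-SVP, comes to 3.6 kcal/mol at B3LYP-D3(BJ)/def2-SVP, 3.6 kcal/mol at B3LYP-D3(BJ)/6-31G(d), 3.3 kcal/mol at PBE0-D3(BJ)/def2-SVP, 5.5 kcal/mol at ωB97X-D/def2-SVP and 5.1 kcal/mol at ωB97M-V/def2-TZVP. The blind forecast of 4.5 kcal/mol for the barrier in enthalpy above the complex of the two partners at ωB97M-V/def2-TZVP//B3LYP-D3(BJ)/def2-SVP in the gas phase lies 0.6 kcal/mol under the calculated value and counts as a hit.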